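Notes to self on the ring expansion of `C=[C:5]1C[C@:3]1(C)/[C:6](O)=[CH:2]\C` to `C=[C:5]1C[C:3](C)=[C:6](O)[C@H:2]1C`.

Start with what sits where. C5 is a ring carbon of the three-membered ring and carries the exocyclic methylene group. C3 is the neighbouring ring carbon; it bears a methyl group and the enol side chain. The third ring member is an unlabelled methylene carbon, joined to C5 and to C3, and it stays joined to them in the product. In the side chain, C6 carries the hydroxyl group and is attached to C3, and C6 is double-bonded to C2, which holds one hydrogen and a methyl group.

Now the bonds. C5-C2 forms. C3-C5 breaks. C3-C6 rises to a double bond, and C6-C2 drops to a single bond. The product ring is five-membered: C5, the methylene carbon, C3, C6, C2. The exocyclic methylene group on C5 is drawn unchanged on both sides. C2 ends up as a stereocentre with four single bonds.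

At the transition state, the reacting atoms C5, C3, C6 and C2 form a ring of four atoms.

Questions to carry along the path. How high is the barrier? Where in the stretch of bond changes does the transition state lie? How long are C5-C2 and C3-C5 there, and what are their bond orders? Does the path run through in one go? And where do the atoms stand near the product end?

Conventions, so I do not mix things up when I come back to this: energies are given in electronic energy at B3LYP-D3(BJ)/def2-SVP in the gas phase, unless something else is named, and a barrier is counted from the minimum at the reactant end of the path. Also, the charges are IAO charges and the bond orders are of Wiberg's kind, in the IAO basis.

On the overall shape, the path runs in one stage. There is then one saddle point to look at, and the thing to watch in it is the pair of distances from C5, to C2 and to C3.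

At the top of the profile: 43% into the stretch of the path in which the bonds change, the electronic energy at B3LYP-D3(BJ)/def2-SVP in the gas phase stands at 57.8 kcal/mol above the minimum at the reactant end of the path; C5-C2 is 2.04 Å long (bond order 0.49), C3-C5 is 1.73 Å long (0.63). As for its position, judged by how far the bond changes have come, the transition state is central.

For the climb itself the calculation gives a barrier of 57.8 kcal/mol in electronic energy above the minimum at the reactant end of the path at B3LYP-D3(BJ)/def2-SVP in the gas phase. A single point on the same geometry yields a barrier of 60.4 kcal/mol in electronic energy above the minimum at the reactant end of the path at ωB97M-V/def2-TZVP//B3LYP-D3(BJ)/def2-SVP in the gas phase.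

For each of the two bonds at C5 there is also a marker of its own progress. C5-C2 is half changed at 44% of the stretch of the path in which the bonds change. C3-C5 is half changed at 54% of that stretch.

Next, go to the product end and look at the same two distances again, with the five-membered ring now in view. 97% into the stretch of the path in which the bonds change, the electronic energy at B3LYP-D3(BJ)/def2-SVP in the gas phase stands at 11.3 kcal/mol above the minimum at the reactant end of the path; C5-C2 is 1.59 Å long (bond order 0.95), C3-C5 is 2.10 Å long (0.08).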